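`C[C:9]1=[N+:1]([O-:5])CCC1.c1cc([C:2]#[CH:6])ccn1`

How does the barrier of this cycloaddition respond when the group on C2 is changed from a 4-pyridyl ring to a (methoxycarbonyl)methyl group?

Good question, and the place to begin is the drawing. Here is the 4-pyridyl reaction with its reacting atoms labelled: `C[C:9]1=[N+:1]([O-:5])CCC1.c1cc([C:2]#[CH:6])ccn1>>C[C@:9]12CCC[N:1]1[O:5][CH:6]=[C:2]2c1ccncc1`. The five-membered ring partner, `C[C:9]1=[N+:1]([O-:5])CCC1`, carries a methyl group on C9. C9 is double-bonded to the positively charged N1, and N1 bears the negatively charged oxygen O5. The alkyne partner has C2 and C6 joined by the triple bond, with a hydrogen on C6 and the varied group on C2. Two bonds form: C9-C2 and O5-C6. C2 gains a bond in this step, and the varied group sits right on it. In the 4-pyridyl member the ring is attached to C2 directly. In the (methoxycarbonyl)methyl member, `[CH:6]#[C:2]CC(=O)OC`, a methylene stands between C2 and the ester group. The ring partner stays the same.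

From these structures the forecaster reasoned that the methylene would insulate the ester from the triple bond. That alkyne should then behave like a simple alkyl acetylene, with a high-lying empty orbital. The forecaster expected the directly attached pyridyl ring to lower the empty orbital of its alkyne and to spread out the charge building up at C2. The forecaster concluded that the 4-pyridyl member would have the lower barrier, and it guessed a size for the gap.

The setting, unless another is named: electronic energy, ωB97M-V/def2-TZVP//B3LYP-D3(BJ)/def2-SVP, the gas phase, with a barrier measured from the separated molecules. The blind forecast that the 4-pyridyl member would have the lower barrier holds: the barrier in electronic energy above the separated molecules at ωB97M-V/def2-TZVP//B3LYP-D3(BJ)/def2-SVP in the gas phase for the (methoxycarbonyl)methyl member, 14.1 kcal/mol, is higher than that for the 4-pyridyl member, 9.7 kcal/mol. On the size of the gap, the blind forecast of 2.5 kcal/mol for the gap by which the 4-pyridyl member would lie below the other, both barriers taken in electronic energy above the separated molecules at ωB97M-V/def2-TZVP//B3LYP-D3(BJ)/def2-SVP in the gas phase, came out 1.9 kcal/mol too small, which counts as a hit. From one member to the other, the barrier in electronic energy above the separated molecules at ωB97M-V/def2-TZVP//B3LYP-D3(BJ)/def2-SVP in the gas phase of the 4-pyridyl member lies 4.4 kcal/mol below that of the (methoxycarbonyl)methyl member. For a second look at the two barriers, the barrier in electronic energy above the separated molecules at B3LYP-D3(BJ)/def2-SVP in the gas phase for the 4-pyridyl member, 5.0 kcal/mol, is lower than that for the (methoxycarbonyl)methyl member, 8.8 kcal/mol.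

Now look at the two transition states themselves. The varied group stands on C2. The bond to ask about next is C9-C2, the bond that C2 gains. C9-C2 at the transition state of the 4-pyridyl member, 2.42 Å, is longer than that bond at the transition state of the (methoxycarbonyl)methyl member, 2.28 Å. Then comes the bond at the other end of the alkyne, where C6 carries its hydrogen: O5-C6 at the transition state of the (methoxycarbonyl)methyl member, 2.01 Å, is longer than that bond at the transition state of the 4-pyridyl member, 1.83 Å.

Lengths are one measure, and bond orders are another. By bond order is meant the Wiberg bond order in the IAO basis, at B3LYP-D3(BJ)/def2-SVP. With that measure we can ask how far the forming bonds have come. The mean share of their change in bond order that the two forming bonds have made at the transition state of the (methoxycarbonyl)methyl member, 32%, and that at the transition state of the 4-pyridyl member, 33%, are about the same. How evenly do the two bonds share that change? The synchronicity at the transition state of the 4-pyridyl member, 0.71, is smaller than that at the transition state of the (methoxycarbonyl)methyl member, 0.98. Within the (methoxycarbonyl)methyl member, O5-C6 and C9-C2 are about equally far along at the transition state of the (methoxycarbonyl)methyl member. The place of the saddle point on the path is the next thing to check: the transition state is early in both members. And where does the step end? The reaction energy in electronic energy between the separate, relaxed molecules of the two sides at ωB97M-V/def2-TZVP//B3LYP-D3(BJ)/def2-SVP in the gas phase for the (methoxycarbonyl)methyl member, -48.0 kcal/mol, and that for the 4-pyridyl member, -47.7 kcal/mol, are about the same.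

And the C9-C2 distance at the transition state, how does it go with the barrier?

In this pair the lower barrier in electronic energy above the separated molecules at ωB97M-V/def2-TZVP//B3LYP-D3(BJ)/def2-SVP in the gas phase goes with the longer C9-C2 distance at the transition state.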